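The first partner, `C[C-:5]=[N+:4]=[N:1]N`, is a chain of three reacting atoms: C5 carries a methyl group and a formal negative charge, the central N4 carries a formal positive charge, and the terminal N1 bears an amino group. The second partner, `N[C:8]#[CH:9]`, is an alkyne whose C8 bears an amino group and whose C9 bears only a hydrogen. The product `C[c:5]1[c:8](N)[cH:9][n:1](N)[n:4]1` is a ring of five atoms, in which the methyl-bearing C5 stands next to the amino-bearing C8, and the amino-bearing N1 stands next to C9. Two new bonds close this ring. C8-C5 forms between the two substituted carbon atoms. N1-C9 forms between the terminal nitrogen and the unsubstituted end of the alkyne. As drawn, the triple bond C8-C9 of the alkyne ends as a ring bond of the product, and the reacting atoms of the transition state make up the same ring of five.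

The structures leave several things open. How high is the climb to the transition state? Where on the path does the transition state lie? How long are the two new bonds there? Do they change together or one after the other?

Two conventions are needed for the answers. For the energies, barriers are counted from the complex of the two partners; unless something else is named they are given in electronic energy, in the gas phase, at B3LYP-D3(BJ)/def2-SVP. For the bonds, by bond order is meant the Wiberg bond order in the IAO basis.

The path is followed from the reactant end, and the place to look at is the top of the energy profile, with the two gaps between the partners that have to close. The calculation finds that 17% into the stretch of the path in which the bonds change, the electronic energy at B3LYP-D3(BJ)/def2-SVP in the gas phase stands at 11.5 kcal/mol above the complex of the two partners; C8-C5 is 2.30 Å long (bond order 0.22), N1-C9 is 2.55 Å long (0.15). This point is the transition state itself, and the calculation gives an 11.5 kcal/mol barrier in electronic energy above the complex of the two partners at B3LYP-D3(BJ)/def2-SVP in the gas phase. On the same geometry, the calculation gives a 13.0 kcal/mol barrier in electronic energy above the complex of the two partners at ωB97M-V/def2-TZVP//B3LYP-D3(BJ)/def2-SVP in the gas phase.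

Beyond the top, the things to watch are again the two distances and their bond orders, now at the product end of the path, where the ring of five atoms stands closed. There, according to the calculation, 99% into the stretch of the path in which the bonds change, the electronic energy at B3LYP-D3(BJ)/def2-SVP in the gas phase stands at -84.1 kcal/mol above the complex of the two partners; C8-C5 is 1.44 Å long (bond order 1.21), N1-C9 is 1.46 Å long (1.13).

One question remains, that of the sequence of the two ring-closing bonds between these two points. The calculation finds that along the path C8-C5 changes before N1-C9.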